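Begin at the reactant end of the path, where no bond has yet changed, and take nothing on trust except the drawing. The reaction as drawn is `COC(OC)[C:1](=[CH2:7])[CH2:9][O:6][C:3](C)=[S:5]>>COC(OC)[C:1]([CH2:7][S:5][C:3](C)=[O:6])=[CH2:9]`. The step drawn here, read from left to right, is a concerted [3,3] rearrangement of an O-allylic thiono compound to the S-allylic thiolo compound.

Read the left side atom by atom. C1 carries a carbon with two methoxy groups. C1 is joined to the methylene carbon C7 by a double bond and to the methylene carbon C9 by a single bond. C9 is bound to O6. O6 is bound to C3, and C3 holds a methyl group and a double bond to S5. Now read the right side. S5 is bound to C7, O6 is no longer bound to C9, and the carbon with the two methoxy groups is still on C1.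

One bond forms and one breaks: S5-C7 forms and O6-C9 breaks. In the drawing, C3-O6 rises to a double bond, S5-C3 drops to a single bond, C9-C1 rises to a double bond and C1-C7 drops to a single bond. The atoms S5, C3, O6, C9, C1 and C7 make a chain of six, with S5 and C7 at its two ends. The drawing holds no energy and no distance, and everything beyond it has to come from the calculation.

Numbers need their terms: read every energy as electronic energy at B3LYP-D3(BJ)/def2-SVP in the gas phase unless the sentence names something else, and every barrier as measured from the minimum at the reactant end of the path. Charges are IAO charges and bond orders are Wiberg bond orders in the IAO basis.

With those terms agreed, what do S5-C7 and O6-C9 look like near the start of the stretch in which the bonds change? 3% into the stretch of the path in which the bonds change, the electronic energy at B3LYP-D3(BJ)/def2-SVP in the gas phase stands at 17.7 kcal/mol above the minimum at the reactant end of the path; S5-C7 is 2.86 Å long (bond order 0.05), O6-C9 is 1.48 Å long (0.86).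

The saddle point is the next thing to test. Where does the transition state lie? The transition state lies at 37% of the stretch of the path in which the bonds change. Is it early or late, if the bond orders are the judge? Early or late is judged here by the bond orders: on average the two forming and breaking bonds have come 41% of their way at the transition state (early under 40%, late over 60%), which makes it central; the place on the way, in per cent of the stretch, is a second measure. The path has a single stage.

How high is the pass, then? The calculation finds a barrier of 28.2 kcal/mol at B3LYP-D3(BJ)/def2-SVP in the gas phase, in electronic energy, above the minimum at the reactant end of the path. A second calculation returns a barrier of 33.0 kcal/mol at ωB97M-V/def2-TZVP//B3LYP-D3(BJ)/def2-SVP in the gas phase, in electronic energy, above the minimum at the reactant end of the path.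

Does S5-C7 really arrive, and what remains of O6-C9, near the far end of the stretch? 97% into the stretch of the path in which the bonds change, the electronic energy at B3LYP-D3(BJ)/def2-SVP in the gas phase stands at 6.1 kcal/mol above the minimum at the reactant end of the path; S5-C7 is 1.98 Å long (bond order 0.88), O6-C9 is 2.50 Å long (0.03).

From the point at 97% of that stretch the energy has 17.7 kcal/mol yet to fall to the minimum at the product end of the path. The calculation gives a -11.6 kcal/mol reaction energy at B3LYP-D3(BJ)/def2-SVP in the gas phase, in electronic energy, between the minima at the two ends of the path.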